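`[CH2:7]=[N+:9]=[N-:8].CC(C)[C:3]#[CH:1]>>CC(C)[C:3]1=[CH:1][N:8]=[N:9][CH2:7]1`

`COC(=O)[CH:7]=[N+:9]=[N-:8].CC(C)[C:3]#[CH:1]>>COC(=O)[C@@H:7]1[N:9]=[N:8][CH:1]=[C:3]1C(C)C`

Read from left to right, both reactions drawn here are of one class: each is a 1,3-dipolar cycloaddition of a diazo compound to an alkyne.

One group is swapped between the two drawings: on C7, a hydrogen of the hydrogen member is replaced in the methoxycarbonyl member by a methoxycarbonyl group, a methyl ester joined through its carbonyl carbon. The diazo compound of the hydrogen member is diazomethane, and that of the methoxycarbonyl member is methyl diazoacetate. In each, C7 is double-bonded to N9, which carries the formal plus charge, and N9 is double-bonded to the end atom N8, which carries the formal minus charge. The partner is the same in both members: a terminal alkyne, with a hydrogen on C1 and an isopropyl group on C3. In both reactions two bonds form, C7-C3 and N8-C1. C7-N9 drops to a single bond, and C3-C1 goes from triple to double in the drawing. The swapped group sits directly on C7, an atom that gains a bond. Each product is a five-membered ring of C3, C1, N8, N9 and C7, with double bonds at C3-C1 and N9-N8. C7 is its one saturated ring atom, carrying two hydrogens in the hydrogen member's product, and one hydrogen and the ester in the methoxycarbonyl member's product.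

Both media use one set of geometries, optimised in the gas phase; the two barriers have the same kind of zero: the separated molecules; two barriers that lie 1.0 kcal/mol or less apart count as too close to call; the numbers compared are electronic energies at B3LYP-D3(BJ)/def2-SVP.

The barriers in the gas phase are 14.9 kcal/mol for the hydrogen member and 15.4 kcal/mol for the methoxycarbonyl member; at 0.5 kcal/mol apart the two are too close to call.

The hydrogen member comes to a barrier of 16.1 kcal/mol in a conductor-like polarizable continuum model of acetonitrile, the methoxycarbonyl member to one of 17.6 kcal/mol; between the two lies a gap of 1.5 kcal/mol, the hydrogen member being the lower.

Set against the gas phase, the conductor-like model of acetonitrile moves the hydrogen member's barrier by +1.2 kcal/mol and the methoxycarbonyl member's by +2.2 kcal/mol; the gap between the two, counted as the methoxycarbonyl member's barrier less the hydrogen member's, changes from +0.5 kcal/mol to +1.5 kcal/mol, by 1.0 kcal/mol.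

Across 326 counted pairs of 312 reactions in this class, a single barrier moves by a median of 1.5 kcal/mol, the gap of a pair by a median of 0.6 kcal/mol, signs left aside; eight of ten gaps stay within 1.4 kcal/mol; 225 of the pairs have a gap that is called in the gas phase: in the conductor-like model of acetonitrile the order is kept in 203 of these, turned round in 1 and too close to call in 21; the count takes in this pair too.

Where a further pair of the class comes in, take the gap in the gas phase as the estimate of the gap in the conductor-like model of acetonitrile, usually to within 1.4 kcal/mol; a barrier by itself moves by 1.5 kcal/mol in the median, at least twice as far as a gap (0.6 kcal/mol); these numbers are on the change of medium alone, not on how true the continuum model is.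

This pair's own move of the gap, 1.0 kcal/mol, lies within the 1.4 kcal/mol that covers eight cases of ten; the order of the two is too close to call in the gas phase and called in the conductor-like model of acetonitrile, with the hydrogen member the lower.

How often such an estimate holds was counted on some computed cases of the class; for further cases it may hold less often.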